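Let us start with what is drawn on the board. The reactant `C[c:4]1[nH][c:9](O)[c:8](C)[c:5]1C` is a five-membered ring with one nitrogen, which carries a hydrogen. C9 and C4 are the two ring carbons joined to that nitrogen. C9 bears the hydroxyl group, C4 bears a methyl group, and C8 and C5, the two carbons opposite the nitrogen, each bear a methyl group as well. In the product `C[C:5]1=[C:8](C)[C:9]2(O)N[C:4]12C` a new bond, C9-C4, forms across the ring. So C9, C4 and the nitrogen make a three-membered ring, while C9, C8, C5 and C4 make a four-membered ring, and the two rings share the new bond. The double bond drawn in the product lies between C8 and C5.

What would one say from the structures alone? The forecaster reasoned that the closure is a four-electron ring closure of the diene portion and, mistakenly, that it is allowed by symmetry (the ring forces a disrotatory closure, which is thermally forbidden). It reasoned that the stabilization of the conjugated ring is given up completely, and that the product stores a heavy energetic penalty in both small rings. The methyl groups and the hydroxyl group were expected to help mildly. Weighing the supposedly allowed character against that cost, the forecaster expected a barrier somewhat under that of forbidden closures of this kind. The forecaster argued that so costly a product should pull the transition state toward itself. Since only one bond forms, the forecaster thought that the path should pass smoothly through a single transition state.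

Now we walk the path, and we need our conventions: barriers are counted from the minimum at the reactant end of the path; unless something else is named they are given in electronic energy, in the gas phase, at B3LYP-D3(BJ)/def2-SVP. For the bonding, by bond order is meant the Wiberg bond order in the IAO basis, by charge the IAO charge.

The thing to watch is the distance across the ring between the two carbons next to nitrogen. At the top of the profile, at 32% of the stretch of the path in which the bonds change the electronic energy at B3LYP-D3(BJ)/def2-SVP in the gas phase is 99.4 kcal/mol above the minimum at the reactant end of the path, with C9-C4 at 1.98 Å (bond order 0.41). On the location of that summit: the blind forecast that the transition state would be late does not hold: judged by how far the bond changes have come, the transition state is early.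

How high is it? The calculation gives a 99.4 kcal/mol barrier in electronic energy above the minimum at the reactant end of the path at B3LYP-D3(BJ)/def2-SVP in the gas phase. With the second functional on the same geometry the calculation gives a 96.6 kcal/mol barrier in electronic energy above the minimum at the reactant end of the path at ωB97M-V/def2-TZVP//B3LYP-D3(BJ)/def2-SVP in the gas phase. On the height: the blind forecast of 64.0 kcal/mol for the barrier in electronic energy above the minimum at the reactant end of the path at B3LYP-D3(BJ)/def2-SVP in the gas phase came out 35.4 kcal/mol too low.

Next we look at the product end, where the small rings are closing and we ask what the energy and the new bond look like. There, at 95% of the stretch of the path in which the bonds change the electronic energy at B3LYP-D3(BJ)/def2-SVP in the gas phase is 84.6 kcal/mol above the minimum at the reactant end of the path, with C9-C4 at 1.53 Å (bond order 0.86). On the course of the path as a whole: the blind forecast that the path would run in one stage holds: the path runs in one stage.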